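Read off `c1cncc([C:7]([CH2:3][CH2:4][CH:2]=[CH2:1])=[CH2:5])c1>>c1cncc([C:7](=[CH2:3])[CH2:5][CH2:1][CH:2]=[CH2:4])c1`, one bond has to be made, C1-C5, and one has to be broken, C4-C3. Walk along the reactant to see how those two are related. C1 is a terminal methylene, double-bonded to C2. C2 is joined to C4, C4 to C3 and C3 to C7, and C7 carries a second terminal methylene, C5, through a double bond. That makes a chain of six carbons with a double bond at each end and C4-C3 as the middle one of its five bonds. The two chain ends, C1 and C5, are the atoms that link up, and the bond that goes is the central one.

Now the double bonds. C1-C2 drops to a single bond, and C7-C5 drops to a single bond as well. C2-C4 rises to a double bond, and C3-C7 rises to a double bond. Three pairs of electrons shift along the chain, which makes this a Cope rearrangement. C4 and C3, the two methylene groups in the middle of the reactant chain, end up as terminal methylenes in the product, while C1 and C5 end up joined to each other as the two chain methylenes.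

The ring on C7 has six ring atoms, one of them a nitrogen, and is attached through a carbon that is one ring atom away from that nitrogen; none of its bonds changes. Strip the labels and the product is the same compound as the reactant: the chain with its vinyl end, the methylene on C7 and the nitrogen-bearing ring all return. Only the atoms swap roles: C3 and C5 trade places, and so do C4 and C1, while C2 and C7 keep theirs. At the transition state the reacting atoms form a ring of six atoms, in a boat shape.

No structure was relaxed in a solvent: each number there rests on single points at the gas-phase geometries and is set against the gas phase; energies are electronic, at B3LYP-D3(BJ)/def2-SVP, the barrier counted from the minimum at the reactant end of the path; 0.5 kcal/mol or less counts as about the same. For this step the calculation finds a barrier of 37.7 kcal/mol in the gas phase. In acetonitrile the conductor-like model lowers the barrier by 0.3 kcal/mol and SMD lowers it by 0.4 kcal/mol: both count as about the same as in the gas phase. In toluene the conductor-like model lowers the barrier by 0.2 kcal/mol and SMD lowers it by 0.2 kcal/mol: both count as about the same as in the gas phase. Between the two solvents in the conductor-like model the barrier differs by 0.1 kcal/mol, which counts as about the same. The charges are IAO charges. The labelled atoms are the six chain carbons as drawn, C1, C2, C4, C3, C7 and C5: C1-C5 forms, C4-C3 breaks, C2-C4 and C3-C7 each rise to a double bond, and C1-C2 and C7-C5 each drop to a single bond. Signs aside, the labelled atoms bear about as much charge at the transition state as at the reactant end of the path. In every 100 steps computed alike whose labelled atoms bear about as much charge, signs aside, at the transition state, acetonitrile in the conductor-like model lowers the barrier in 55, raises it in 12 and leaves it about the same in 33: this step belongs to the 33 with about the same barrier; in SMD acetonitrile leaves this step's barrier about the same.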